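What does a methylsulfonyl group in place of a methyl group do to the transfer of oxygen from a peracid to an alkene?

Let us begin with what the drawings show. You have two alkenes, `[CH2:1]=[C:8](C)S(C)(=O)=O` and `[CH2:1]=[C:8](C)C`. Each has a bare methylene end, C1, and a substituted end, C8, and each keeps one methyl group on C8. The second group on C8 is the one that varies: methylsulfonyl in one member, another methyl in the other. That group sits directly on a reacting atom, one that gains a bond to oxygen. Both alkenes react with `C[C:7](=[O:3])[O:6][OH:4]`. Its outer oxygen, O4, passes to the alkene, where C1-O4 and C8-O4 form. O4-O6 breaks, O4-H4 breaks and H4-O3 forms, leaving `CC(=O)O` as the second product.

Before any number, what would one expect from these structures? The forecaster pictured the peracid oxygen as an electrophile attacking the double bond. Two methyl groups on C8 should push electron density into that bond, and a methylsulfonyl group should pull it away strongly. A contact between the sulfonyl group and the acidic proton might offset part of that penalty, but it should not reverse it. The forecaster concluded that the methyl member would have the lower barrier, and it guessed a definite size for the gap.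

What follows is electronic energy at ωB97M-V/def2-TZVP on geometries from B3LYP-D3(BJ)/def2-SVP in the gas phase wherever nothing else is named, with each barrier counted from the separated molecules. The blind forecast that the methyl member would have the lower barrier holds: the barrier in electronic energy above the separated molecules at ωB97M-V/def2-TZVP//B3LYP-D3(BJ)/def2-SVP in the gas phase for the methyl member, 21.7 kcal/mol, is lower than that for the methylsulfonyl member, 25.3 kcal/mol. On the size of the difference, the blind forecast of 4.0 kcal/mol for the gap by which the methyl member would lie below the other, both barriers taken in electronic energy above the separated molecules at ωB97M-V/def2-TZVP//B3LYP-D3(BJ)/def2-SVP in the gas phase, came out 0.4 kcal/mol too large, which counts as a hit. Computed from one member to the other, the barrier in electronic energy above the separated molecules at ωB97M-V/def2-TZVP//B3LYP-D3(BJ)/def2-SVP in the gas phase of the methylsulfonyl member lies 3.6 kcal/mol above that of the methyl member.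

Now let us look at each transition state, beginning where the change was made. The place to start is C8-O4, the new bond at the atom that carries the varied group. C8-O4 at the transition state of the methylsulfonyl member, 2.03 Å, is shorter than that bond at the transition state of the methyl member, 2.13 Å. Its neighbour on the methylene side is C1-O4. In the methyl member, C8-O4 at the transition state of the methyl member, 2.13 Å, is longer than C1-O4, 2.04 Å. In the methylsulfonyl member, C1-O4 at the transition state of the methylsulfonyl member, 2.04 Å, and C8-O4, 2.03 Å, are about the same.

We can also ask how far each bond has come. Bond orders are Wiberg bond orders in the IAO basis, at B3LYP-D3(BJ)/def2-SVP. Taking the two new bonds to O4 as a pair, C1-O4 and C8-O4 are about equally far along at the transition state of the methylsulfonyl member.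

Then comes the hydrogen, on its way from O4 to O3. H4-O3 at the transition state of the methylsulfonyl member, 1.55 Å, is shorter than that bond at the transition state of the methyl member, 1.61 Å. Now set that new bond against the breaking O4-O6. At the transition state of the methyl member, O4-O6 is further along than H4-O3, and at the transition state of the methylsulfonyl member, H4-O3 is less advanced than O4-O6.

The remaining distances and the overall progress come next. The two members are about the same in the C1-O4 distance, the O4-H4 distance, the O4-O6 distance, the mean share of their change in bond order that the several forming and breaking bonds have made and the synchronicity, all at the transition state. The transition state is early in both members. At the far end of the step, the reaction energy in electronic energy between the separate, relaxed molecules of the two sides at ωB97M-V/def2-TZVP//B3LYP-D3(BJ)/def2-SVP in the gas phase for the methyl member, -51.0 kcal/mol, is lower than that for the methylsulfonyl member, -49.7 kcal/mol.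

There is one further pair of barriers to read. The barrier in electronic energy above the separated molecules at B3LYP-D3(BJ)/def2-SVP in the gas phase for the methylsulfonyl member, 12.8 kcal/mol, is higher than that for the methyl member, 10.9 kcal/mol.

Does the C8-O4 distance at the transition state go along with the barrier in this pair?

In this pair the lower barrier in electronic energy above the separated molecules at ωB97M-V/def2-TZVP//B3LYP-D3(BJ)/def2-SVP in the gas phase goes with the longer C8-O4 distance at the transition state.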